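In the step `O=[CH:5][CH2:1][CH2:9][CH:7]=[O:2]>>O=[C:5]([O:2][CH:7]=[CH2:9])[CH3:1]`, the bonds C1-H5 and C5-O2 form, while C5-H5 and C1-C9 break. In the same step, C7-O2 drops to a single bond and C9-C7 rises to a double bond. The reactant is a chain of four carbons with an aldehyde group at each end: C5 carries H5 and a doubly bonded oxygen, C7 carries O2, and the methylene groups C1 and C9 stand between them. In the product, C5 is the carbon of an ester group, C1 belongs to a methyl group, and C7 and C9 make up a vinyl group on O2. H5 therefore passes from C5 to C1, and the oxygen of one aldehyde group attaches to the carbon of the other. The reacting atoms form a ring of six atoms at the transition state: C5, O2, C7, C9, C1 and H5.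

Does the path pass through an intermediate, or do all these changes belong to one stretch of it? The path has a single stage. How long are the forming and breaking bonds at the saddle point? The optimised structure has 1.78 Å for C1-H5 and 1.56 Å for C5-O2 and 1.21 Å for C5-H5 and 2.43 Å for C1-C9 at the transition state. The reactant has a C5-H5 distance of 1.12 Å at the reactant end of the path and a C1-C9 distance of 1.52 Å. The new bonds arrive at a C1-H5 distance of 1.10 Å at the product end of the path and a C5-O2 distance of 1.37 Å.

How far has each bond come, and do the four keep pace? Charges are IAO charges and bond orders are Wiberg bond orders in the IAO basis, at B3LYP-D3(BJ)/def2-SVP. At C1, C1-C9 has made 73% of its change in bond order at the transition state, and C1-H5 has made 21% of its change in bond order. At C5, C5-O2 has made 66% of its change in bond order, and C5-H5 has made 29% of its change in bond order. Along the path C5-H5 lags behind C1-C9, and along the path C5-O2 changes before C5-H5. What of the hydrogen, which leaves one carbon and reaches another? Along the path C5-H5 and C1-H5 change together. The remaining two bonds of the ring show C7-O2 with a bond order of 1.25 at the transition state and C9-C7 with a bond order of 1.58.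

Does the breaking of the bond between the two methylene carbons separate charge between them? The reactant has C1 with a charge of -0.29 e at the reactant end of the path and C9 with a charge of -0.29 e. The saddle point has C1 with a charge of -0.17 e at the transition state and C9 with a charge of -0.39 e.

Where between reactant and product does this structure lie? The saddle point is central, and the four forming and breaking bonds have made 47% of their change in bond order on average at the transition state. How high is the climb to it, and where does the step end? Energies are given in electronic energy at ωB97M-V/def2-TZVP//B3LYP-D3(BJ)/def2-SVP in the gas phase, unless something else is named, and a barrier is counted from the minimum at the reactant end of the path. The calculation gives a barrier of 99.5 kcal/mol in electronic energy above the minimum at the reactant end of the path at ωB97M-V/def2-TZVP//B3LYP-D3(BJ)/def2-SVP in the gas phase. Computed for the whole step is a reaction energy of 1.2 kcal/mol in electronic energy between the minima at the two ends of the path at ωB97M-V/def2-TZVP//B3LYP-D3(BJ)/def2-SVP in the gas phase.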